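Notes to self: groups on the reacting atoms, all read off `C/[N+:9]([CH2-:4])=[CH:3]/C#N.CO[CH:7]=[CH2:5]>>CO[C@H:7]1[C@@H:3](C#N)[N:9](C)[CH2:4][CH2:5]1`. N9 carries a methyl group and is bonded to both C3 and C4. C3 is a carbon with one hydrogen, and the cyano group sits on it. C4 is a methylene end with no substituent. As drawn, N9 bears the formal plus charge, C4 bears the formal minus charge, and N9 has its double bond to C3. That makes `C/[N+:9]([CH2-:4])=[CH:3]/C#N` an azomethine ylide.

The partner is `CO[CH:7]=[CH2:5]`, methyl vinyl ether. C7 carries the methoxy group through oxygen, C5 is the terminal methylene, and the two are joined by the double bond.

Which carbon pairs with which? The product `CO[C@H:7]1[C@@H:3](C#N)[N:9](C)[CH2:4][CH2:5]1` answers that from its connectivity. C3 is bonded to C7 there, and C4 is bonded to C5. So the two substituted carbons become ring neighbours, and the two methylene carbons become ring neighbours. Walking round the product ring gives C7, C3, N9, C4, C5 and back to C7: five ring atoms, a pyrrolidine. The cyano group is still on C3, the methoxy group is still on C7, and N9 still has its methyl group.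

Bond by bond: C3-C7 forms, C4-C5 forms, and C7-C5 drops to a single bond. C4-N9 is drawn as a single bond on both sides of the arrow. The formal charges of the ylide are gone from the drawing, and N9 ends as a neutral amine nitrogen with three single bonds. C3 and C7 are both drawn as defined stereocentres in the product. The saddle point between these structures has the exo shape.

How high is this saddle point?

Energies are electronic, at B3LYP-D3(BJ)/def2-SVP; the barrier is counted from the complex of the two partners; each number in a solvent rests on single points at the gas-phase geometries and is set against the gas phase; 0.5 kcal/mol or less counts as about the same. The calculation gives this step a barrier of 7.9 kcal/mol in the gas phase. In the conductor-like model acetonitrile raises the barrier by 0.6 kcal/mol and toluene raises it by 0.3 kcal/mol: the second counts as about the same as in the gas phase. In SMD acetonitrile raises the barrier by 0.6 kcal/mol and toluene raises it by 0.3 kcal/mol: the second counts as about the same as in the gas phase. Which of the two continuum models is used, the conductor-like one or SMD, moves the barrier by no more than 0.5 kcal/mol for either solvent. The charges are IAO charges. The labelled atoms are C3 with its cyano group, C4 the methylene end of the ylide, N9 with its methyl group, C7 with its methoxy group and C5 the terminal methylene; at them C3-C7 forms, C4-C5 forms and C7-C5 drops to a single bond. At the transition state the labelled atoms bear 0.21 e less charge, signs aside, than at the reactant end of the path. Take 100 steps computed alike whose labelled atoms bear over 0.10 e less charge, signs aside, at the transition state: acetonitrile in the conductor-like model lowers the barrier in 31 of them, leaves it about the same in 36 and raises it in 33; this step is among the 33 with the higher barrier; in SMD acetonitrile raises this step's barrier.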